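`C=[C:7]([CH:2]=O)[C:4](O)=[O:3]`

Which bonds change when this acid rearranges, and how high is the barrier of the step?

The ring in which the bonds change has four atoms at the saddle point, C2, O3, C4 and C7, and the step is drawn as `C=[C:7]([CH:2]=O)[C:4](O)=[O:3]>>C=[C:7]=[C:4](O)[O:3][CH:2]=O`. This step is classed by the bonds that change in it: a carbon-oxygen bond forms, a carbon-carbon bond breaks, a carbon-carbon single bond becomes a double bond and a carbon-oxygen double bond becomes a single bond; the other members are steps that start from one molecule, taken from two public data sets and computed anew, that share this pattern. For the class it counts which bonds change and which of them share an atom, nothing else in the molecule; no member has more than 10 non-hydrogen atoms.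

Let us take the reactant atom by atom, beginning at C7. C7 is joined by a double bond to a terminal methylene carbon and by single bonds to two further carbons, C2 and C4. C2 is an aldehyde carbon: it bears one hydrogen and a doubly bonded oxygen. C4 is the carbon of a carboxylic acid group: it bears a hydroxyl group and the doubly bonded oxygen O3. As drawn, C2 and O3 are linked only through C7 and C4.

In the step, C2-O3 forms and C7-C2 breaks, so the aldehyde carbon passes from C7 to O3. C4-C7 rises to a double bond, and C4-O3 drops to a single bond. The product is an allene: C7 now bears two double bonds and no other substituent, and O3 links C4 to a formyl group.

Both barriers count from the minimum at the reactant end of the path, at B3LYP-D3(BJ)/def2-SVP in the gas phase, with geometries and harmonic frequencies of that level; in this class one molecule passes through the saddle point. At absolute zero the vibrations still hold energy, the zero-point energy; its change up to the saddle point corrects the electronic barrier. With zero-point energy the barrier of this step reads 60.1 kcal/mol, in electronic energy 61.5 kcal/mol: they differ by the correction, -1.4 kcal/mol. 244 steps of the class are counted: their median correction is -2.4 kcal/mol, and four of five run from -3.3 kcal/mol to -1.3 kcal/mol; this step's correction lies inside that range. An estimate for a further step of the class: its electronic barrier with 2.4 kcal/mol taken off, give or take 1.1 kcal/mol; at least four counted steps in five bear that out. On this step the rule predicts 59.1 kcal/mol, the calculation finds 60.1 kcal/mol, 1.0 kcal/mol away, inside the margin.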